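A forecaster working blind gets the drawing, the list of bonds that change, and the level and medium of the calculation, with no number from the calculation itself. It sees no length, no energy and no charge. The drawing is this: `C[S@@:9]([CH2:7][C:4](C1CCC1)=[CH2:1])=[O:8]>>C[S:9][O:8][CH2:1][C:4](C1CCC1)=[CH2:7]`. Read it the way you would read any scheme on a whiteboard. On the left, S9 carries a methyl group and the oxygen O8, and it is also joined to the methylene carbon C7. C7 is joined to C4, and C4 carries the cyclobutyl ring and a double bond to the methylene end C1. On the right, the methyl group is still on S9, O8 now links S9 to C1, and the double bond sits between C4 and C7. C1-O8 forms and C7-S9 breaks. C1-C4 drops to a single bond, C4-C7 rises to a double bond, and S9-O8 drops to a single bond. At the transition state the reacting atoms form a ring of five atoms.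

As drawn, from left to right, this step is a [2,3]-sigmatropic rearrangement of an allylic sulfoxide or selenoxide (the Mislow-Evans type).

The forecaster reasoned that the product would lack the strong, polarized sulfur-oxygen double bond of the sulfoxide, so the forward step should be uphill in free energy. An uphill step should put the transition state toward the product side, and the forecaster expected a late one. It expected the forming carbon-oxygen bond to be well along by then. It thought the breaking carbon-sulfur bond would be long and soft to begin with, and that it would stretch from there. For the barrier, the forecaster reasoned that the loss of freedom in a cyclic transition state would push the figure toward the upper part of its range.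

Now to the structures, beginning with the finished bond in the product: the calculation has a C1-O8 distance of 1.43 Å at the product end of the path. Moving back along the path, the optimised structure has a C1-O8 distance of 2.11 Å at the transition state. The forecast of 2.02 Å for C1-O8 came out 0.09 Å too short, which counts as a hit.

The bond that breaks starts from a C7-S9 distance of 1.89 Å at the reactant end of the path. The same optimised structure has a C7-S9 distance of 2.49 Å at the transition state. The forecast of 2.40 Å for C7-S9 came out 0.09 Å too short, which counts as a hit.

To follow the electrons, the bond orders are of Wiberg's kind, in the IAO basis and the charges are IAO charges, at B3LYP-D3(BJ)/def2-SVP. The sulfur carries 1.03 e on S9 at the reactant end of the path, set against 0.67 e on S9 at the transition state. The oxygen carries -0.87 e on O8 at the reactant end of the path, set against -0.70 e on O8 at the transition state. At the two carbon ends, the calculation has -0.29 e on C1 at the reactant end of the path beside -0.17 e on C1 at the transition state, and -0.38 e on C7 at the reactant end of the path beside -0.28 e on C7 at the transition state.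

Bond orders give a second look at the same structure, with C1-O8 with a bond order of 0.34 and C7-S9 with a bond order of 0.35. Around the ring there are also C4-C7 with a bond order of 1.43, C1-C4 with a bond order of 1.46 and S9-O8 with a bond order of 1.17.

How far along is the step at that point? C1-O8 has made 35% of its change in bond order, and C7-S9 has made 57% of its change in bond order. At the transition state, C1-O8 is less advanced than C7-S9. On average the two forming and breaking bonds stand at 46% of their change in bond order at the transition state, with a synchronicity of 0.76 at the transition state. The blind forecast that the transition state would be late does not hold: this is a central transition state.

Last comes the energy, and what follows is free energy (low modes after Grimme, 1 atm) at PBE0-D3(BJ)/def2-TZVP on geometries from B3LYP-D3(BJ)/def2-SVP in the gas phase wherever nothing else is named, with each barrier counted from the minimum at the reactant end of the path. The path has a single stage. Product against reactant comes out as a 5.1 kcal/mol reaction energy in free energy (low modes after Grimme, 1 atm) between the minima at the two ends of the path at PBE0-D3(BJ)/def2-TZVP//B3LYP-D3(BJ)/def2-SVP in the gas phase. For the height of the climb, the calculation gives a barrier in free energy (low modes after Grimme, 1 atm) above the minimum at the reactant end of the path at PBE0-D3(BJ)/def2-TZVP//B3LYP-D3(BJ)/def2-SVP in the gas phase that comes to 23.9 kcal/mol. The blind forecast of 25.0 kcal/mol for the barrier in free energy (low modes after Grimme, 1 atm) above the minimum at the reactant end of the path at PBE0-D3(BJ)/def2-TZVP//B3LYP-D3(BJ)/def2-SVP in the gas phase came out 1.1 kcal/mol too high, which counts as a hit.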